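`[CoH:6]<-1(<-[P:5](C)(c2ccccc2)C)(<-[C-:1]#[O+])(<-[C-]#[O+])<-[CH:3](c2cn([C@H]3[C@@H]([C@H](O)[C@H](O3)C)O)c([nH]c2=O)=O)=[CH2:4]1`

The uracil ring and its sugar look the same on both sides of this step. The phenyl and methyl groups on P5 stay untouched too. The sugar is a ring with an oxygen, hydroxyl groups and a methyl group, and it hangs from a ring nitrogen of the uracil. Here is the step, on a cobalt hydride holding a vinyl uracil nucleoside: `[CoH:6]<-1(<-[P:5](C)(c2ccccc2)C)(<-[C-:1]#[O+])(<-[C-]#[O+])<-[CH:3](c2cn([C@H]3[C@@H]([C@H](O)[C@H](O3)C)O)c([nH]c2=O)=O)=[CH2:4]1>>[Co:6]([C@H:3]([CH3:4])c1cn(c(=O)[nH]c1=O)[C@@H]1O[C@H](C)[C@@H](O)[C@H]1O)(<-[C-]#[O+])(<-[C-:1]#[O+])<-[P:5](c1ccccc1)(C)C`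

The drawing shows an insertion of an alkene into a cobalt-hydrogen bond that gives the branched alkyl. I start with the metal. At the start Co6 holds dimethylphenylphosphine and two carbon monoxide ligands. Beside them Co6 holds H6 and the vinyl group, side-on through C3 and C4. C3 carries the uracil ring, and C4 is the terminal carbon. C4-H6 forms, and Co6-H6 and Co6-C4 pass into an agostic contact. H6 is the atom that travels, and C3 stays on Co6 as the alkyl carbon. After the step, C4 is a methyl group on C3. Both geometries and energies were produced by the neural network potential OrbMol v2; OrbMol v2 imitates ωB97M-V/def2-TZVPD, and a small network trained at that level on similar steps corrected both geometries and energies.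

The drawing leaves things open, and I ask them in turn. How does the alkene sit at the start? The alkene starts lined up with the bond from Co6 to H6. Where does P5 stand on the metal? On Co6, P5 starts opposite H6, and at the end it still stands opposite H6. Does the end hold anything hidden? At the end H6 and C4 are held by Co6 in an agostic contact that is not drawn. Which spin state do I take? All three points were computed with paired spins, as a singlet. How many ligand arrangements enter? One arrangement of the ligands was computed. Did another group of the molecule get a try? No other reactive group of the molecule was tested. What comes before this step? This is one step of the cycle, from a complex treated as formed.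

Now I walk the three points, and I begin with the travelling hydrogen. Co6-H6 is 1.47 Å in the reactant form, 1.49 Å at the saddle point and 1.65 Å in the product form. C4-H6 is 1.65 Å at the saddle and 1.21 Å in the product form. Then I check the terminal carbon on the metal. Co6-C4 is 2.15 Å in the reactant form, 2.11 Å at the transition state and 2.14 Å in the product form. I turn to the carbon pair of the old alkene. C3-C4 reads 1.41 Å at the transition state, against 1.37 Å in the reactant form and 1.48 Å in the product form. Co6-C3 passes from 2.08 Å in the transition state to 1.98 Å in the product form. Last I look at the ligands that stay. Co6-C1 moves from 1.75 Å through 1.78 Å at the transition state to 1.82 Å. In the reactant form Co6-P5 is 2.20 Å, at the saddle point 2.18 Å, in the product form 2.15 Å.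

Now I turn to the energies. Barriers are counted from the starting minimum, as gas-phase electronic energy. The climb to the transition state takes an activation barrier of 1.4 kcal/mol. A single starting conformer lies behind the barrier. I also note 4.8 kcal/mol for the reverse step. The step ends 3.4 kcal/mol below its start. In one direction, forward or back, the barrier is near the error of the method. Zero-point energy is missing from the electronic energies, while a hydrogen moves in this step. Which carbon ends on cobalt was set by the drawing and not found by the calculation.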